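Question: which bonds change in `Brc1ccc([C@@H:4]([CH:6]=[CH2:1])[O:3][C:2]#[N:5])cc1>>Brc1ccc(/[CH:4]=[CH:6]/[CH2:1][N:5]=[C:2]=[O:3])cc1`, and how high is the barrier to this step?

The ring of atoms in which the bonds change can be read off the labels: at the saddle point the reacting atoms form a ring of six atoms, running from C1 through C6, C4, O3 and C2 to N5 and back to C1. In the reactant `[CH2:1]=[CH:6][C@@H:4]([O:3][C:2]#[N:5])c1ccc(Br)cc1` the same atoms make an open chain. C1 is the methylene end of a vinyl group and C6 is its inner carbon. C4 bears a hydrogen, the vinyl group, the bromophenyl ring and O3. O3 links C4 to the cyanate carbon C2, which is triply bonded to N5. The two ends of the chain, C1 and N5, are unbonded in the reactant.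

The product `[O:3]=[C:2]=[N:5][CH2:1]/[CH:6]=[CH:4]/c1ccc(Br)cc1` has the same atoms joined differently, so the step is an isomerisation: the cyanate group has left C4, and its nitrogen is now bonded to C1. One bond forms and one breaks: N5-C1 forms and O3-C4 breaks. At the heteroatom end, C2-O3 rises to a double bond, and N5-C2, a triple bond in the reactant, is a double bond in the product; these atoms are now the isocyanate group. At the carbon end, C4-C6 rises to a double bond and C6-C1 drops to a single bond, so the alkene now carries the bromophenyl ring. As drawn, that ring and C1 stand trans across C4-C6. C4 carries four different groups in the reactant and is a stereocentre there; in the product it is an alkene carbon. No bond of the bromophenyl ring changes. The height of the barrier to this reorganisation is the remaining part of the question.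

No structure was relaxed in a solvent: each number there rests on single points at the gas-phase geometries and is set against the gas phase; energies are electronic, at B3LYP-D3(BJ)/def2-SVP, the barrier counted from the minimum at the reactant end of the path; 0.5 kcal/mol or less counts as about the same.

The calculation finds a barrier of 9.1 kcal/mol in the gas phase for this step.

For acetonitrile, the conductor-like model lowers the barrier by 3.2 kcal/mol; SMD lowers it by 3.9 kcal/mol.

For toluene, the conductor-like model lowers the barrier by 1.7 kcal/mol; SMD lowers it by 2.1 kcal/mol.

Of the two solvents in the conductor-like model, acetonitrile gives the lower barrier, by 1.5 kcal/mol.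

The charges are IAO charges.

The labelled atoms are the vinyl carbons C1 and C6, the ring-bearing carbon C4, and O3, C2 and N5 of the cyanate group, and at them N5-C1 forms, O3-C4 breaks, C2-O3 and C4-C6 rise to double bonds, C6-C1 drops to a single bond, and N5-C2 is triple as drawn in the reactant and double as drawn in the product.

The labelled atoms bear 0.11 e more charge, whatever its sign, at the transition state than at the reactant end of the path.

In every 100 steps computed alike whose labelled atoms bear over 0.10 e more charge, signs aside, at the transition state, acetonitrile in the conductor-like model lowers the barrier in 64, raises it in 15 and leaves it about the same in 21: this step belongs to the 64 with the lower barrier; in SMD acetonitrile lowers this step's barrier.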